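How high is the climb from left to right in `CC(C)(C)C[C:9]#[CH:1].C[B:3](Cl)[Cl:8]>>CC(C)(C)C/[C:9](=[CH:1]/[Cl:8])[B:3](C)Cl`? The step drawn here, read from left to right, is a haloboration of an alkyne, boron and the halogen adding to one side over four centres. Partner A is `[CH:1]#[C:9]CC(C)(C)C`, which bears C1 and C9, and partner B is `C[B:3](Cl)[Cl:8]`, which bears B3 and Cl8.

Start with what the drawing demands. C1 is the end carbon of the triple bond and still carries its hydrogen. C9 is the inner carbon, and it carries a methylene group with a tert-butyl group on it. Boron in partner B holds a methyl group and two chlorines. On the right, boron sits on C9 and Cl8 sits on C1, while the methyl group and the other chlorine stay on boron. So two new bonds are needed, C9-B3 and C1-Cl8, and one bond is lost, B3-Cl8. The triple bond C9-C1 drops to a double bond.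

A few things are open before anyone plans around this step. Does the path stop anywhere on the way across? Where do the three bonds stand at the top? Which partner hands over electrons, and what does it cost to bend each molecule into shape?

Take the path itself. The path has a single stage. Its saddle point has a single imaginary frequency of 268i cm-1 and 1.69 Å for C9-B3 and 2.38 Å for C1-Cl8 and 1.98 Å for B3-Cl8 at the transition state. For scale, the path opens with B3-Cl8 measuring 1.77 Å at the reactant end of the path, and the other end has C9-B3 measuring 1.57 Å at the product end of the path and C1-Cl8 measuring 1.75 Å.

Bond orders are Wiberg bond orders in the IAO basis and charges are IAO charges, at B3LYP-D3(BJ)/def2-SVP. On that scale, C9-B3 has made 66% of its change in bond order at the transition state, C1-Cl8 has made 29% of its change in bond order and B3-Cl8 has made 38% of its change in bond order. At the transition state, C1-Cl8 is less advanced than C9-B3, and C9-B3 is further along than B3-Cl8 at the transition state. Along the path C1-Cl8 and B3-Cl8 change together. Where does that put the top between the two ends? On average the three forming and breaking bonds stand at 44% of their change in bond order at the transition state, and the transition state is central.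

Now the electrons, and the direction they travel. Partner A has given up 0.29 e of charge at the transition state, and partner B has taken up 0.29 e of charge at the transition state. On the orbital side, the gap from the HOMO of partner A to the LUMO of partner B at B3LYP-D3(BJ)/def2-SVP, 6.1 eV, is smaller than the gap from the HOMO of partner B to the LUMO of partner A at B3LYP-D3(BJ)/def2-SVP, 9.3 eV.

Energies come in next, starting with the bending. Here the level is ωB97M-V/def2-TZVP//B3LYP-D3(BJ)/def2-SVP in the gas phase, energies are told in free energy (low modes after Grimme, 1 atm) and a barrier is measured from the separated molecules, save where something else is named. The electronic distortion energy of partner B at B3LYP-D3(BJ)/def2-SVP in the gas phase, 29.0 kcal/mol, is larger than that of partner A, 16.7 kcal/mol. The 16.7 kcal/mol of electronic energy to distort partner A, the 29.0 kcal/mol of electronic energy to distort partner B and the electronic interaction energy of -30.7 kcal/mol between them add up to the barrier of 15.0 kcal/mol in electronic energy above the separated molecules at B3LYP-D3(BJ)/def2-SVP in the gas phase.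

That leaves the opening question. For the climb itself, the calculation gives a barrier of 33.3 kcal/mol at ωB97M-V/def2-TZVP//B3LYP-D3(BJ)/def2-SVP in the gas phase, in free energy (low modes after Grimme, 1 atm), above the separated molecules. At the far side of the step, the calculation has a 3.4 kcal/mol reaction energy at ωB97M-V/def2-TZVP//B3LYP-D3(BJ)/def2-SVP in the gas phase, in free energy (low modes after Grimme, 1 atm), between the separate, relaxed molecules of the two sides.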